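`CC[C:8](=[CH:2]/[CH:5]=[CH2:6])/[CH:3]=[CH:11]\[CH3:10]`

What does putting a phenyl group in place of the ethyl group on C8 do to the barrier and to the transition state of the hydrogen shift from C10 to C6?

The single change is the group on C8: ethyl in `C=C/C=C(\C=C/C)CC`, phenyl in `C=C/C=C(\C=C/C)c1ccccc1`. The rest of the two structures is identical. The labelled reaction reads `CC[C:8](=[CH:2]/[CH:5]=[CH2:6])/[CH:3]=[CH:11]\[CH3:10]>>CC[C:8](/[CH:2]=[CH:5]\[CH3:6])=[CH:3]/[CH:11]=[CH2:10]` for the ethyl member and `c1ccc([C:8](=[CH:2]/[CH:5]=[CH2:6])/[CH:3]=[CH:11]\[CH3:10])cc1>>c1ccc([C:8](/[CH:2]=[CH:5]\[CH3:6])=[CH:3]/[CH:11]=[CH2:10])cc1` for the phenyl member. H10 travels along the chain of C10, C11, C3, C8, C2, C5 and C6: H10-C6 forms and H10-C10 breaks. No bond to C8 is made or broken, and C8 stands in the middle of that chain, three bonds from each end. The group therefore sits on an atom whose two chain bonds change their order: C3-C8 rises to a double bond and C8-C2 drops to a single bond. Further out, C10-C11 and C2-C5 rise to double bonds, while C11-C3 and C5-C6 drop to single bonds. In each member the product has the same drawn structure as the reactant.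

Three questions are open. Does the group on C8 alter the barrier? How does H10 stand between C10 and C6 at each transition state? Where does the step end?

The barrier comes first. For the energies, the level is ωB97M-V/def2-TZVP//B3LYP-D3(BJ)/def2-SVP in the gas phase and the energies are given in electronic energy, unless something else is named; a barrier is counted from the reactant at its lowest located minimum. Going from the ethyl member to the phenyl member lowers the barrier in electronic energy above the reactant at its lowest located minimum at ωB97M-V/def2-TZVP//B3LYP-D3(BJ)/def2-SVP in the gas phase by 1.3 kcal/mol, from 28.5 kcal/mol to 27.2 kcal/mol.

Now the hydrogen in transit, with the ethyl group on C8. H10-C6 at the transition state of the ethyl member, 1.37 Å, and H10-C10, 1.38 Å, are about the same. For the progress of the bonds, the bond orders are of Wiberg's kind, in the IAO basis, at B3LYP-D3(BJ)/def2-SVP. In these terms, at the transition state of the ethyl member, H10-C10 and H10-C6 are about equally far along.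

The phenyl group on C8 puts both questions again. H10-C6 at the transition state of the phenyl member, 1.37 Å, and H10-C10, 1.37 Å, are about the same. By bond order, H10-C10 and H10-C6 are about equally far along at the transition state of the phenyl member.

Set side by side, the two members are about the same in the H10-C6 distance, the H10-C10 distance, the mean share of their change in bond order that the two forming and breaking bonds have made and the synchronicity, all at the transition state. Along the path, the transition state is central in both members.

What about the end of the step? The reaction energy in electronic energy between the separate, relaxed molecules of the two sides at ωB97M-V/def2-TZVP//B3LYP-D3(BJ)/def2-SVP in the gas phase for the ethyl member, 0.0 kcal/mol, and that for the phenyl member, 0.0 kcal/mol, are about the same.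

The method that produced the geometries has barriers of its own: the barrier in electronic energy above the reactant at its lowest located minimum at B3LYP-D3(BJ)/def2-SVP in the gas phase for the ethyl member, 20.9 kcal/mol, and that for the phenyl member, 20.8 kcal/mol, are about the same.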